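Every bond stays in place through this step, and the start and the end share one drawing: `[cH:8]1cc([n:9]([CH2:1]C[C@H]2OC(C[C@@H](C2)O)=O)[c:5]1-[c:2]1[cH:3]ccc[c:10]1[O:7]C)C`. Energies and coordinates are those of a neural network potential, OrbMol v2. The moving part is C2-C5, the single bond that joins a benzene ring to a pyrrole ring. The motion is the passage of two joined aromatic rings through a common plane. On the benzene side, C2 sits at the axis, flanked by C3 and C10, and the methoxy oxygen O7 hangs from C10. On the pyrrole side, C5 sits at the axis, flanked by C8 and N9. A methyl group sits on the ring carbon that is bonded to N9, out on the far side of the pyrrole ring. From N9 a chain of two carbons runs to a lactone ring carrying a hydroxy group, and that whole tail rides along with the pyrrole ring. Next to the axis, C3 bears a hydrogen, C10 bears a methoxy group, C8 bears a hydrogen and N9 bears a methylene carbon. Some labels to keep handy: H3 sits on C3, H8 sits on C8, and H1 sits on the methylene carbon attached to N9. Going through the plane brings C10 past C8 and C3 past N9. That gives two edges to keep an eye on, and the drawing leaves several things open. How far do the ring planes turn along the way? How near do the atoms come on each edge once the rings line up? Does the angle at C2 open up, and does the axis itself stretch? And what does the passage cost in energy? Start with the overall turn. The angle between the two ring planes goes from about 60° in the form it leaves to 2° in the transition structure and to about 80° in the form it reaches. At the transition state the dihedral angle C10-C2-C5-N9 comes to -178°. Now for the two edges, one at a time. On the edge where C10 faces C8, the closest contact at the saddle point is O7···H8 at 2.10 Å. On the edge where C3 faces N9, the closest contact at the transition state is H3···H1 at 1.78 Å. Next, the atoms around the axis. The angle C3-C2-C5 reads 124° at the transition state, against 120° in the form it leaves and 120° in the form it reaches. C2-C5 runs from 1.47 Å in the form it leaves to 1.48 Å at the saddle and to 1.48 Å in the form it reaches. The potential was fitted to ωB97M-V in def2-TZVPD. That leaves the last question, the cost. The scale is gas-phase electronic energy, from the first minimum. The passage takes a climb of 9.0 kcal/mol to the saddle point. The path was traced from one initial conformer. The end lies 1.2 kcal/mol above the start. Counting from the far side gives a return barrier of 7.8 kcal/mol. Only this passage was computed, not the one that brings C10 past N9.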